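The ring of atoms in which the bonds change is where I start, and the reaction as drawn holds all of its members: `[N-:5]=[N+:9]=[O:1].COC(=O)[C:7](OC(C)=O)=[CH2:6]>>COC(=O)[C@:7]1(OC(C)=O)[O:1][N:9]=[N:5][CH2:6]1`. The step drawn here, read from left to right, is a 1,3-dipolar cycloaddition of nitrous oxide to an alkene.

At the saddle point the reacting atoms O1, N9, N5, C6 and C7 form a ring of five atoms, and in that transition state the carbonyl group of the methyl ester is s-cis to the reacting C6-C7 double bond. Three of those atoms are the whole of nitrous oxide, an open chain with N5 joined to N9 and N9 joined to O1. As drawn, N5 carries the formal negative charge, N9 the formal positive charge and O1 none. That molecule holds those three atoms and nothing else, so neither of its ends bears a group.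

The other two ring members are the carbons of the alkene double bond, C6 and C7. C6 is a methylene end, with two hydrogens and no other group. C7 carries the rest of that molecule: a methyl ester group, attached through its carbonyl carbon, and an acetoxy group, attached through its oxygen. So one alkene carbon bears two groups and the other bears none.

The pairing can be read from the labels. The oxygen end of nitrous oxide goes to the carbon with the two groups, and the nitrogen end goes to the methylene carbon. Two bonds form, O1-C7 and N5-C6. O1-N9 drops to a single bond, and C7-C6 drops to a single bond. N5-N9 is drawn double on both sides of the arrow. No bond breaks as drawn, and no atom leaves.

The product is a five-membered ring, which reads round as C7, O1, N9, N5, C6 and back to C7, and it is drawn with no formal charges. C6 stands between N5 and C7 and keeps its two hydrogens. C7 now has four different partners: O1, C6, the ester carbon and the acetoxy oxygen. It is drawn as a stereocentre with one defined configuration, and it bears two oxygens, one in the ring and one in the acetoxy group.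

How far have O1-C7 and N5-C6 come at the saddle point, and where does this step stand among its kind?

Counted from the complex of the two partners, the energies are electronic, at B3LYP-D3(BJ)/def2-SVP in the gas phase; how far a bond has come is measured by the share made of its change in Wiberg bond order from end to end of the path. The barrier comes to 30.0 kcal/mol, the reaction energy to +0.3 kcal/mol. At the saddle point O1-C7 measures 2.18 Å (bond order 0.26) and N5-C6 measures 1.89 Å (bond order 0.51). At the saddle point the two forming bonds have come 39% of their way on the mean; its class, 71 steps computed alike, has a median of 42%, with eight of ten from 39% to 46%: this step lies at the lower edge of that span. Cut in two at their median reaction energy, +0.9 kcal/mol, these steps part so: the half with the lower reaction energies has its saddle points at a median of 40%, the other half at 44%: in this class the bonds have come less far at the saddle points of the steps with the lower reaction energies; this step is of the half with the lower reaction energies. Its class beside two others computed alike, in the order of their median reaction energies; each gives that median and the median of how far the bonds have come at the saddle points: 57 steps of the kind a 1,3-dipolar cycloaddition of an azomethine imine to an alkyne: -58.7 kcal/mol, 24%; 90 steps of the kind a Wolff rearrangement: -23.2 kcal/mol, 40%; this step's own class, 71 steps: +0.9 kcal/mol, 42%. With the geometries unchanged, a better level, ωB97M-V/def2-TZVP, gives this step a barrier of 34.6 kcal/mol and a reaction energy of -6.8 kcal/mol. In electronic energy the step is therefore downhill, not uphill. At ωB97M-V/def2-TZVP the median reaction energy for this step's class would be about -5 kcal/mol in place of +0.9 kcal/mol, so over half of the steps counted for it are downhill, not uphill. At ωB97M-V/def2-TZVP the median reaction energy for the Wolff rearrangement would be about -33 kcal/mol in place of -23.2 kcal/mol.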